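Notes on one ring closure, two groups. The open chains are `[CH2:2]=[CH:6]/[CH:9]=[CH:4]\[C:3](=[CH2:7])c1ccccc1` and `[CH2:2]=[CH:6]/[CH:9]=[CH:4]\[C:3](=[CH2:7])C(F)(F)F`: phenyl on C3 in the first, trifluoromethyl on C3 in the second, and nothing else differs. C3 is doubly bonded to the methylene end C7, and C7 is one of the two chain ends that join. C2-C7 forms, the one new bond of the step. The group therefore sits next to an atom that gains a bond, while C3 itself keeps its three neighbours. C3-C7 drops to a single bond and C4-C3 rises to a double bond. C6-C9 rises to a double bond, while C2-C6 and C9-C4 drop to single bonds. The products, `C1=CCCC(c2ccccc2)=C1` and `FC(F)(F)C1=CC=CCC1`, are six-membered rings.

The group on C3 was thought to act only indirectly, through conjugation and polarisation. The forecaster reasoned that a phenyl ring on C3 would gain little conjugation in the reactant. It thought that the ring would lend extra stabilisation at the transition state, where C3 should carry some radical-like character. It argued that the trifluoromethyl group would offer no delocalisation there and should stay close to neutral. The forecaster concluded that the phenyl member would have the lower barrier, and it guessed a size for the gap.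

The level is ωB97M-V/def2-TZVP//B3LYP-D3(BJ)/def2-SVP in the gas phase and the energies are given in electronic energy, unless something else is named; a barrier is counted from the reactant at its lowest located minimum. The blind forecast that the phenyl member would have the lower barrier does not hold: the barrier in electronic energy above the reactant at its lowest located minimum at ωB97M-V/def2-TZVP//B3LYP-D3(BJ)/def2-SVP in the gas phase for the phenyl member, 27.1 kcal/mol, is higher than that for the trifluoromethyl member, 25.5 kcal/mol. Put as one number from member to member, the barrier in electronic energy above the reactant at its lowest located minimum at ωB97M-V/def2-TZVP//B3LYP-D3(BJ)/def2-SVP in the gas phase of the phenyl member lies 1.6 kcal/mol above that of the trifluoromethyl member. The blind forecast of 1.5 kcal/mol for the gap by which the phenyl member would lie below the other, both barriers taken in electronic energy above the reactant at its lowest located minimum at ωB97M-V/def2-TZVP//B3LYP-D3(BJ)/def2-SVP in the gas phase, came out 3.1 kcal/mol too large.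

Now the transition states themselves. By bond order is meant the Wiberg bond order in the IAO basis, by charge the IAO charge, at B3LYP-D3(BJ)/def2-SVP. For the position along the path, the transition state is central in both members. The atoms to ask about are C2 and C7, the two ends of the new bond. The two members are about the same in the charge on C2 and the charge on C7, all at the transition state.

Then the end of the step, the two ring products against their open chains. In the calculation, the reaction energy in electronic energy between the separate, relaxed molecules of the two sides at ωB97M-V/def2-TZVP//B3LYP-D3(BJ)/def2-SVP in the gas phase for the trifluoromethyl member, -25.9 kcal/mol, is lower than that for the phenyl member, -22.6 kcal/mol.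

One more pair of barriers to set beside the first: the barrier in electronic energy above the reactant at its lowest located minimum at B3LYP-D3(BJ)/def2-SVP in the gas phase for the trifluoromethyl member, 24.0 kcal/mol, and that for the phenyl member, 24.1 kcal/mol, are about the same.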